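The bonds to be made and broken stand in the labelled reaction `c1ccc(-[c:4]2[n:8][n:2][n:7](C3CC3)[n:9]2)cc1>>c1ccc([C:4]#[N+:9][N-:7]C2CC2)cc1.[N:8]#[N:2]`: C4-N8 and N7-N2 break, and no new bond is made between atoms that are unbonded in the reactant. As drawn, from left to right, this step is a loss of dinitrogen from a 2,5-disubstituted tetrazole to a nitrile imine. The reactant is a neutral molecule built on a five-membered ring of one carbon and four nitrogen atoms, which runs C4, N8, N2, N7, N9 and back to C4. All five ring atoms are reacting atoms. C4 is the ring's only carbon; it bears a phenyl group and has N8 and N9 as ring neighbours. N7 bears a cyclopropyl group and has N2 and N9 as ring neighbours. N2 and N8 are bonded to each other and carry no substituent, and N9, which stands between C4 and N7, carries none either. No ring atom bears a hydrogen, and no atom of the reactant carries a formal charge. N2 and N8 are the adjacent pair of ring atoms tied to the rest of the ring by exactly the two bonds that break. Once C4-N8 and N7-N2 are broken, the ring is open and this pair stands apart as dinitrogen, `[N:8]#[N:2]`, in which N2-N8 is a triple bond. C4, N9 and N7 stay connected in that order and make up the second product, `[C:4](#[N+:9][N-:7]C1CC1)c1ccccc1`. What is new in it is the triple bond C4-N9 and the pair of formal charges: C4 bears the phenyl group and the triple bond, N9 carries a positive formal charge, and N7, still bearing the cyclopropyl group, carries a negative one. The phenyl and cyclopropyl groups keep all their own bonds. In this class one molecule passes through the saddle point; level, geometries and harmonic frequencies: B3LYP-D3(BJ)/def2-SVP; an ideal gas, 298.15 K, 1 atm; barriers count from the minimum at the reactant end of the path. From electronic to Gibbs free energy a barrier adds three changes: zero-point energy, thermal enthalpy, and entropy times minus the temperature. This reaction's barrier: 43.3 kcal/mol in electronic energy, 38.3 kcal/mol in free energy; the correction is -5.0 kcal/mol. One molecule keeps its translation and nearly all its rotation: the entropy term alone comes to -2.0 kcal/mol. 56 reactions of the class are counted: their median correction is -4.3 kcal/mol, and four of five run from -4.9 kcal/mol to -3.9 kcal/mol; here it lies under that range. A margin of 0.6 kcal/mol around the electronic barrier less 4.3 kcal/mol took in at least four in five of these reactions: keep it for a further reaction. Here: 39.0 kcal/mol with the median correction, 38.3 kcal/mol by the calculation: 0.7 kcal/mol apart, outside the margin.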